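`C1CO[B:4]([CH2:9][CH:7]=[CH2:6])O1.FC(F)(F)[CH:2]=[O:8]`

On the boron side, B4 sits in a five-membered ring with two oxygens and a two-carbon bridge, and it carries an allyl group through the methylene carbon C9; C9 is joined to C7, and C7 is double-bonded to the terminal methylene carbon C6. On the other side stands trifluoroacetaldehyde: its carbonyl carbon C2 bears one hydrogen and a trifluoromethyl group, and O8 is the carbonyl oxygen. The reaction as drawn is `C1CO[B:4]([CH2:9][CH:7]=[CH2:6])O1.FC(F)(F)[CH:2]=[O:8]>>FC(F)(F)[C@@H:2]([CH2:6][CH:7]=[CH2:9])[O:8][B:4]1OCCO1`. As drawn, from left to right, this step is an allylboration of an aldehyde. The allyl end that is not on boron, C6, bonds to the carbonyl carbon, and C6-C2 forms. The carbonyl oxygen bonds to boron, and B4-O8 forms. C9-B4 breaks. O8-C2 drops to a single bond. C6-C7 drops to a single bond, and C7-C9 rises to a double bond. At the saddle point the reacting atoms form a ring of six atoms, in a boat shape. In the product, C2 is a stereocentre that bears the boron-bound O8, its hydrogen, the trifluoromethyl group and the allyl chain through C6. Both barriers are electronic energies in the gas phase, counted from the separated molecules, on geometries from B3LYP-D3(BJ)/def2-SVP. This step's barrier is 7.1 kcal/mol at M06-2X/def2-TZVP and 8.8 kcal/mol at ωB97M-V/def2-TZVP: it moves by +1.7 kcal/mol. The 56 steps of its class computed alike show +2.1 kcal/mol in the median for that change, eight of ten between +1.6 kcal/mol and +2.6 kcal/mol: this step lies inside that span. What carries over to a next step computed alike is the barrier at M06-2X/def2-TZVP plus the class's median, with an allowance of 0.5 kcal/mol, as an estimate of the barrier at ωB97M-V/def2-TZVP: the sum lay that near in eight of ten or more of the steps counted. This step's own two misses: 1.7 kcal/mol with nothing added, 0.4 kcal/mol with the median added (9.2 kcal/mol against 8.8 kcal/mol); the second is within the allowance. This step belongs to the 56 steps counted.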